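I read the drawings before anything else. The first reaction is `C#[C:2][O:1]C(C)(C)C.[O:6]=[CH2:8]>>C#[C:2][O:6][CH2:8][O:1]C(C)(C)C`. The second is `[O:6]=[CH2:8].C#C[O:1][C:2]#C>>C#C[O:1][CH2:8][O:6][C:2]#C`. Formaldehyde is the same partner in both. The other partner is an ether whose oxygen O1 is bonded to the alkyne carbon C2. Three bonds are redrawn. C8-O1 forms. O6-C2 forms. O1-C2 breaks. The four reacting atoms make a ring of four at the saddle point. In the product a methylene group sits between the two oxygens.

What is changed? Only the second group on O1. In one member it is a tert-butyl group, in the other an ethynyl group. The group sits directly on O1, an atom that takes on one bond and gives up another. I note that and go on.

The forecaster reasoned that O1 must act as a nucleophile toward C8. It reasoned that an alkyl group would push electron density onto O1 and keep its lone pairs available. The forecaster thought that a second alkyne on O1 would share the lone pair between two triple bonds. It mistakenly expected this sharing to stiffen O1-C2 and to make its stretching costly; in fact, sharing the lone pair with a second alkyne leaves O1-C2 with less double-bond character, not more. The forecaster judged that the size of the tert-butyl group should matter little against so small a partner. It therefore expected the tert-butyl member to have the lower barrier, by a moderate margin.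

Now I need energies, and their convention comes with them: the level is B3LYP-D3/TZVP in the gas phase and the energies are given in electronic energy, unless something else is named; a barrier is counted from the separate reactants, each as the data set optimised it on its own. The energies are the RGD1 data set's own, at B3LYP-D3/TZVP; the set assigned each saddle point to its reaction with a trained classifier and reports no path followed from any of them at a DFT level; bond orders and charges are ours, at B3LYP-D3(BJ)/def2-SVP on the data set's geometries.

The calculation gives the difference directly: the barrier in electronic energy at B3LYP-D3/TZVP in the gas phase (above the separate reactants, each as the data set optimised it on its own) of the ethynyl member lies 1.1 kcal/mol below that of the tert-butyl member. On which member lies below: the blind forecast that the tert-butyl member would have the lower barrier does not hold: the barrier in electronic energy at B3LYP-D3/TZVP in the gas phase (above the separate reactants, each as the data set optimised it on its own) for the tert-butyl member, 56.0 kcal/mol, is higher than that for the ethynyl member, 54.9 kcal/mol. On the size of the gap: the blind forecast of 4.0 kcal/mol for the gap by which the tert-butyl member would lie below the other, both barriers taken in electronic energy at B3LYP-D3/TZVP in the gas phase (above the separate reactants, each as the data set optimised it on its own), came out 5.1 kcal/mol too large.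

Next I look at each saddle point. The changed group stands on O1. I ask about the bond that O1 makes to C8, and the calculation gives this: C8-O1 at the transition state of the tert-butyl member, 1.62 Å, is shorter than that bond at the transition state of the ethynyl member, 1.89 Å. Then the other new bond, on the far side of the ring: O6-C2 at the transition state of the ethynyl member, 1.57 Å, is shorter than that bond at the transition state of the tert-butyl member, 1.69 Å. Within the tert-butyl member, C8-O1 at the transition state of the tert-butyl member, 1.62 Å, is shorter than O6-C2, 1.69 Å.

Before any word on progress or charge I fix the meaning of both: bond orders are Wiberg bond orders in the IAO basis and charges are IAO charges, at B3LYP-D3(BJ)/def2-SVP on the data set's geometries. For the ethynyl member the calculation finds that at the transition state of the ethynyl member, O6-C2 is further along than C8-O1. On the position of the saddle point, the transition state is central in both members.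

Charges next. On the carbonyl oxygen, the charge on O6 at the transition state of the tert-butyl member, -0.46 e, is more negative than that at the transition state of the ethynyl member, -0.33 e. On the ether oxygen, the charge on O1 at the transition state of the tert-butyl member, -0.21 e, is more positive than that at the transition state of the ethynyl member, -0.25 e. For the two carbons, the two members are about the same in the charge on C8 and the charge on C2, all at the transition state.

Where does each step come out? The calculation finds that the reaction energy in electronic energy at B3LYP-D3/TZVP in the gas phase (between the molecules of the two sides, each as the data set optimised it on its own) for the tert-butyl member, -10.5 kcal/mol, is higher than that for the ethynyl member, -20.2 kcal/mol.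

One bond is left, the one that O1 gives up. For it the calculation finds that O1-C2 at the transition state of the ethynyl member, 1.62 Å, is longer than that bond at the transition state of the tert-butyl member, 1.47 Å. Does that distance go along with the barrier here?

In this pair the lower barrier in electronic energy at B3LYP-D3/TZVP in the gas phase goes with the longer O1-C2 distance at the transition state. A second calculation, at the more reliable ωB97M-V/def2-TZVP//B3LYP-D3(BJ)/def2-SVP and with each molecule at its lowest located minimum, gives barriers of 54.8 kcal/mol for the tert-butyl member and 58.2 kcal/mol for the ethynyl member. By those values the tert-butyl member has the lower barrier, the reverse of the order found above.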